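The structures as drawn come first: `FC(F)(F)/[C:4](=[CH:1]\COC[CH:9]=[CH2:3])[CH:8]=[CH2:5]>>FC(F)(F)[C:4]1=[CH:8][CH2:5][CH2:3][C@H:9]2COC[C@@H:1]21`. A trifluoromethyl group sits on C4, which is joined to C1 by a double bond and to C8 by a single bond. C1 and C9 each carry a methylene carbon, and those two methylene carbons are linked through one oxygen atom, an ether tether between the reacting carbons. C5 and C3 are the terminal methylene ends of their double bonds and carry no substituent.

As drawn, from left to right, this step is an intramolecular Diels-Alder reaction.

Two bonds must form, C1-C9 and C5-C3. C4-C8 rises to a double bond, while C1-C4, C8-C5 and C9-C3 each drop to a single bond. The product, as drawn, has a six-membered carbon ring with the trifluoromethyl group on C4, fused at C1 and C9 to a five-membered ring that holds the oxygen. The saddle point and the minima on both sides were optimised at B3LYP-D3(BJ)/def2-SVP, and every other level named below is a single point on those structures. At the saddle point the ring fusion is trans.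

Two questions stay open. How high is the barrier at each level? And how far does each single point lie from the figure at the level of the optimisation?

The setting, unless another is named: electronic energy, B3LYP-D3(BJ)/def2-SVP, the gas phase, with a barrier measured from the reactant at its lowest located minimum.

The calculation starts from a barrier that comes to 17.5 kcal/mol above the reactant at its lowest located minimum, in electronic energy at B3LYP-D3(BJ)/def2-SVP in the gas phase. Next comes a barrier that comes to 22.8 kcal/mol above the reactant at its lowest located minimum, in electronic energy at B3LYP/6-31G(d)//B3LYP-D3(BJ)/def2-SVP in the gas phase. The following single point yields a barrier that comes to 20.0 kcal/mol above the reactant at its lowest located minimum, in electronic energy at M06-2X/6-31G(d)//B3LYP-D3(BJ)/def2-SVP in the gas phase. Another brings a barrier that comes to 21.3 kcal/mol above the reactant at its lowest located minimum, in electronic energy at M06-2X/6-311+G(d,p)//B3LYP-D3(BJ)/def2-SVP in the gas phase. The list continues with a barrier that comes to 22.9 kcal/mol above the reactant at its lowest located minimum, in electronic energy at ωB97X-D/def2-TZVP//B3LYP-D3(BJ)/def2-SVP in the gas phase. It closes with a barrier that comes to 22.4 kcal/mol above the reactant at its lowest located minimum, in electronic energy at ωB97M-V/def2-TZVP//B3LYP-D3(BJ)/def2-SVP in the gas phase.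

How much energy separates `C=CCOC/C=C(/C=C)C(F)(F)F` from `FC(F)(F)C1=CCC[C@H]2COC[C@H]12` at each of these levels? The optimisation itself brings a reaction energy of -40.1 kcal/mol between the reactant and the product, each at its lowest located minimum, in electronic energy at B3LYP-D3(BJ)/def2-SVP in the gas phase. In the same sequence, the next entry is a reaction energy of -36.5 kcal/mol between the reactant and the product, each at its lowest located minimum, in electronic energy at B3LYP/6-31G(d)//B3LYP-D3(BJ)/def2-SVP in the gas phase. After it stands a reaction energy of -44.8 kcal/mol between the reactant and the product, each at its lowest located minimum, in electronic energy at M06-2X/6-31G(d)//B3LYP-D3(BJ)/def2-SVP in the gas phase. The sequence goes on with a reaction energy of -40.9 kcal/mol between the reactant and the product, each at its lowest located minimum, in electronic energy at M06-2X/6-311+G(d,p)//B3LYP-D3(BJ)/def2-SVP in the gas phase. Then comes a reaction energy of -43.1 kcal/mol between the reactant and the product, each at its lowest located minimum, in electronic energy at ωB97X-D/def2-TZVP//B3LYP-D3(BJ)/def2-SVP in the gas phase. The last entry is a reaction energy of -42.7 kcal/mol between the reactant and the product, each at its lowest located minimum, in electronic energy at ωB97M-V/def2-TZVP//B3LYP-D3(BJ)/def2-SVP in the gas phase.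

Now the second question, taken for the barrier alone and in the same sequence of levels. For the opening single point, going from B3LYP-D3(BJ)/def2-SVP to B3LYP/6-31G(d)//B3LYP-D3(BJ)/def2-SVP, in electronic energy in the gas phase, raises the barrier, counted from the reactant at its lowest located minimum, by 5.3 kcal/mol. For the next, going from B3LYP-D3(BJ)/def2-SVP to M06-2X/6-31G(d)//B3LYP-D3(BJ)/def2-SVP, in electronic energy in the gas phase, raises the barrier, counted from the reactant at its lowest located minimum, by 2.5 kcal/mol. For the third, going from B3LYP-D3(BJ)/def2-SVP to M06-2X/6-311+G(d,p)//B3LYP-D3(BJ)/def2-SVP, in electronic energy in the gas phase, raises the barrier, counted from the reactant at its lowest located minimum, by 3.8 kcal/mol. For the fourth, going from B3LYP-D3(BJ)/def2-SVP to ωB97X-D/def2-TZVP//B3LYP-D3(BJ)/def2-SVP, in electronic energy in the gas phase, raises the barrier, counted from the reactant at its lowest located minimum, by 5.4 kcal/mol. For the fifth, going from B3LYP-D3(BJ)/def2-SVP to ωB97M-V/def2-TZVP//B3LYP-D3(BJ)/def2-SVP, in electronic energy in the gas phase, raises the barrier, counted from the reactant at its lowest located minimum, by 4.9 kcal/mol.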